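I keep looking at this step, `C[Si:8][N:1]1CCOCC1.C[SiH3:6]>>C[Si@H:8]([N:1]1CCOCC1)[SiH2:6]C`: what happens as the two molecules meet, and how high is the barrier?

The forecaster reasoned that Si8 would offer an empty orbital to the electrons of the Si6-H6 bond, and that its lone pair would then push into Si6 as H6 moved across. Before we follow that thought any further, let us read the drawing together. On the left, Si8 carries a methyl group and N1, the nitrogen of a six-membered ring that also holds an oxygen. Si6 carries a methyl group and three hydrogens, and H6 is one of them. On the right, Si8 has four neighbours: the methyl carbon, N1, Si6 and the former H6.

As drawn, from left to right, this step is an insertion of a silylene into the Si-H bond of a hydrosilane.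

The silylene in this step bears a group bonded through nitrogen on its silicon.

To keep the two molecules apart in what comes next, partner A is `C[Si:8][N:1]1CCOCC1`, which bears N1 and Si8, and partner B is `C[SiH3:6]`, which bears H6 and Si6. Reading the drawing once more, Si8-Si6 forms, Si8-H6 forms and Si6-H6 breaks.

Now back to the forecaster, who turned next to the nitrogen. The forecaster argued that the lone pair on N1 would donate into the empty orbital on Si8. It concluded that this donation would make the silylene less electrophilic and would raise the barrier. The forecaster judged the methyl groups too small to change the picture. It also reasoned that bringing two molecules together would cost entropy and would add to the free-energy barrier. From these costs the forecaster guessed a figure for the barrier.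

The geometry came next in that reasoning. The forecaster pictured a saddle point with Si8-Si6 still far from its final length. It assumed that H6 would sit between the two silicon atoms, with Si8-H6 somewhat stretched from its final value. It concluded that the transition state as a whole would be early.

Now let us turn to the calculation, and start with the energy, since that was your question. For everything that follows, barriers are counted from the separated molecules; unless something else is named they are given in free energy (harmonic, 1 atm), in the gas phase, at ωB97M-V/def2-TZVP//B3LYP-D3(BJ)/def2-SVP.

What does it take to bring the two partners into the shape of the saddle point? The 13.4 kcal/mol of electronic energy to distort partner A, the 21.8 kcal/mol of electronic energy to distort partner B and the electronic interaction energy of -15.6 kcal/mol between them add up to the barrier of 19.6 kcal/mol in electronic energy above the separated molecules at B3LYP-D3(BJ)/def2-SVP in the gas phase. Comparing the two distortions, the electronic distortion energy of partner B at B3LYP-D3(BJ)/def2-SVP in the gas phase, 21.8 kcal/mol, is larger than that of partner A, 13.4 kcal/mol. The climb you asked about comes to a 27.9 kcal/mol barrier in free energy (harmonic, 1 atm) above the separated molecules at ωB97M-V/def2-TZVP//B3LYP-D3(BJ)/def2-SVP in the gas phase. The blind forecast of 16.0 kcal/mol for the barrier in free energy (harmonic, 1 atm) above the separated molecules at ωB97M-V/def2-TZVP//B3LYP-D3(BJ)/def2-SVP in the gas phase was 11.9 kcal/mol too low. Taking the step from start to finish, the calculation reports a reaction energy of -21.2 kcal/mol in free energy (harmonic, 1 atm) between the separate, relaxed molecules of the two sides at ωB97M-V/def2-TZVP//B3LYP-D3(BJ)/def2-SVP in the gas phase.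

Let us go to the top of the path and look at the structure there. The saddle point has a single imaginary frequency of 410i cm-1. Within that motion, Si6-H6 makes up 57% of the stretching of the three forming and breaking bonds in the imaginary mode, Si8-H6 makes up 36% of the stretching of the three forming and breaking bonds in the imaginary mode and Si8-Si6 makes up 6% of the stretching of the three forming and breaking bonds in the imaginary mode.

Take the contact between the two silicon atoms. The optimised structure has Si8-Si6 at 2.40 Å at the transition state. The forecast of 2.78 Å for Si8-Si6 was 0.38 Å too long. The path ends with Si8-Si6 at 2.35 Å at the product end of the path.

Now look at the hydrogen. On its new side, the saddle point holds Si8-H6 at 1.74 Å at the transition state. The forecast of 1.68 Å for Si8-H6 was 0.06 Å too short, which counts as a hit. The path ends with Si8-H6 at 1.50 Å at the product end of the path.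

On its old side, the path opens with Si6-H6 at 1.49 Å at the reactant end of the path, and the saddle point has Si6-H6 at 1.73 Å at the transition state. Setting the two sides of the hydrogen next to each other, Si8-H6 at the transition state, 1.74 Å, and Si6-H6, 1.73 Å, are about the same.

Lengths are one measure, and bond orders are another. Here by bond order is meant the Wiberg bond order in the IAO basis, by charge the IAO charge, at B3LYP-D3(BJ)/def2-SVP. The saddle point carries Si8-Si6 with a bond order of 0.65 at the transition state, Si8-H6 with a bond order of 0.53 and Si6-H6 with a bond order of 0.39. The bond to the nitrogen appears there too, as Si8-N1 with a bond order of 0.97.

How far has each changing bond come by then? Si8-Si6 has covered 68% of the way to its product bond order; Si8-H6 has covered 57% of the way to its product bond order; Si6-H6 has covered 59% of the way to its product bond order. Along the path the bonds change in one stage. The three forming and breaking bonds have made 61% of their change in bond order on average at the transition state. The blind forecast that the transition state would be early does not hold: this is a late transition state.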